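How high is the barrier when this cobalt hydride carries its hydrogen over to the alkene it holds? The step is drawn here: `[CoH:4]<-1(<-[C-]#[O+])(<-[C-]#[O+])(<-[P:2](C)(C)C)<-[CH:1](CSc2nnc(s2)NC(Nc2cc(c(Cl)cc2)C(F)(F)F)=S)=[CH2:3]1>>[Co:4](<-[P:2](C)(C)C)([C@@H:1](CSc1nnc(s1)NC(=S)Nc1ccc(Cl)c(C(F)(F)F)c1)[CH3:3])(<-[C-]#[O+])<-[C-]#[O+]`

As drawn, the step is an insertion of an alkene into a cobalt-hydrogen bond that gives the branched alkyl. The metal Co4 carries H4 and holds the alkene C1-C3 side-on, and C1 bears a methylene group linked through sulfur to a thiadiazole ring, whose thiourea ends in a phenyl ring with chlorine and trifluoromethyl groups. The ligands of Co4 at the start include trimethylphosphine and two carbon monoxide ligands. The alkene starts lined up with the bond from Co4 to H4. On Co4, P2 starts beside H4, and at the end it still stands beside H4. At the end, C1 is bonded to Co4 and C3 has become a methyl group. C3-H4 forms, and Co4-H4 and Co4-C3 pass into an agostic contact. Though it is not drawn, at the end H4 and C3 are still held by Co4, an agostic contact. The energies and coordinates were obtained with the neural network potential OrbMol v2; OrbMol v2 was fitted to ωB97M-V/def2-TZVPD, and a small network trained at this level on similar steps corrected both geometries and energies. All three points were treated as singlets.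

The forecaster saw the structures, the type of step, the method and a remark on the start, and no number. The forecaster judged that hydrogen moves easily, its bonding orbital having no particular direction, and it put the intrinsic cost on the gentle side. It reasoned that the step nevertheless gives up the alkene's pi bond and the back-donation into it, leaving a metal short of electrons, while the new carbon-hydrogen bond repays only part of that loss. It judged that the carbonyl ligands loosen the alkene's hold and favour migration, whereas the trimethylphosphine strengthens that hold and enriches the hydride, and it treated the interaction between P2 and the departing H4 as minor. It reasoned that the chain on C1 crowds the branched alkyl and weakens the bond from cobalt to that carbon, with the distant rings acting mostly as spectators. It expected a moderate barrier and a product somewhat uphill, with an agostic contact from the new methyl group offsetting much of the electron shortage. It also expected the saddle point to resemble that product moderately, with H4 bridging, its bond to cobalt stretched only a little and the new carbon-hydrogen bond still long.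

Numbers mean gas-phase electronic energy, measured from the first minimum. The calculation gives a climb of 3.7 kcal/mol to the saddle point. A single starting conformer stands behind the barrier. The guess for the barrier, 9.0 kcal/mol, was 5.3 kcal/mol too high. The step ends 5.1 kcal/mol below its start. The profile also holds 8.8 kcal/mol for the reverse step. For the end minus the start the forecast stood at 3.0 kcal/mol, 8.1 kcal/mol too high.

The lengths begin with the migrating hydrogen. C3-H4 runs from 1.64 Å in the transition state to 1.17 Å at the end. The guess for C3-H4 in the transition state, 1.70 Å, lay 0.06 Å too long. Co4-H4 goes from 1.48 Å through 1.49 Å at the transition state to 1.73 Å. For Co4-H4 in the transition state the guess came to 1.53 Å, 0.04 Å too long. Co4-C3 passes from 2.19 Å through 2.12 Å at the saddle point to 2.19 Å. Around these, the alkene carbons and the phosphine complete the picture. At the start C1-C3 is 1.36 Å, at the saddle point 1.40 Å, at the end 1.49 Å. Co4-C1 is 2.08 Å in the transition structure and 1.95 Å at the end, and Co4-P2 moves from 2.16 Å through 2.21 Å in the transition state to 2.24 Å. At the saddle point the angle C1-Co4-H4 comes to 88°, and the angle Co4-H4-C3 measures 85° at the saddle.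

Zero-point energy is not part of the electronic energies, while a hydrogen moves in this step. Forms with the ligands rearranged were not computed. No other reactive group of the molecule was tried. The remaining steps of the cycle were left out. Which carbon ends on cobalt was set by the drawing and not found by the calculation.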